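`[BH3-:7][O+:6]=[CH2:8]`

Left side of the step, as drawn: B7 carries H7 and two further hydrogens, O6 stands between B7 and C8, and C8 carries two hydrogens of its own: `[BH3-:7][O+:6]=[CH2:8]>>[BH2:7][O:6][CH3:8]`. The step drawn here, read from left to right, is a hydride shift from boron to carbon in the Lewis adduct of a borane and a carbonyl compound.

Everything happens in one small molecule, an open chain of three heavy atoms, B7, O6 and C8, with no ring anywhere in the drawing. No second molecule takes part. The reactant has two formal charges, minus on B7 and plus on O6, and they cancel, leaving the molecule neutral overall. B7 has four bonds: three to hydrogen and one to O6. O6 has a single bond to B7 and a double bond to C8. C8 has that double bond and its two hydrogens. Every substituent on the reacting atoms is a hydrogen; there is no alkyl or aryl group to keep track of.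

Of the five hydrogens in the molecule, H7 is the one that changes place. It starts at one end of the chain, on B7, and finishes at the other end, on C8. B7-H7 breaks, and that is the one bond lost. H7-C8 forms, and that is the one new bond. C8-O6 drops to a single bond. Between B7 and O6, the drawing has a single line on both sides.

What is new in the product is a methyl group: C8 now bears three hydrogens, the former H7 among them. B7 now bears two hydrogens and O6, and the formal charges are gone.

On geometries from B3LYP-D3(BJ)/def2-SVP throughout: electronic energies in the gas phase, with barriers from the reactant at its lowest located minimum. From B3LYP/def2-SVP to B3LYP-D3(BJ)/def2-SVP this step's barrier goes from 16.3 kcal/mol to 16.0 kcal/mol: by -0.3 kcal/mol. Of its class 120 steps are computed alike: for them that move has a median of -1.0 kcal/mol, and eight of ten lie between -1.9 kcal/mol and -0.5 kcal/mol: this step lies over the upper end of that span. Add the class's median to a barrier at B3LYP/def2-SVP: in eight of ten or more of these steps the sum lay within 0.9 kcal/mol of the barrier at B3LYP-D3(BJ)/def2-SVP; on a next step of the class allow for as much. On this step itself 16.3 kcal/mol with the median added gives 15.3 kcal/mol, 0.7 kcal/mol from the 16.0 kcal/mol at B3LYP-D3(BJ)/def2-SVP: within that allowance; the allowance is the longer of the span's two sides, so a step beyond the span's nearer end can still lie within the allowance; with nothing added the two barriers lie 0.3 kcal/mol apart; this step is one of the 120 steps counted.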